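Which groups sit on the reacting atoms in `Cl[C:7]1=[CH:4]C[CH:3]=[CH:1]1.C/[N:8]=[CH:2]/c1cc(F)cc(F)c1>>C[N:8]1[C@@H:3]2C[C@@H:4]([C:7](Cl)=[CH:1]2)[C@H:2]1c1cc(F)cc(F)c1`? The five-membered ring of `Cl[C:7]1=[CH:4]C[CH:3]=[CH:1]1` carries chlorine on C7, right next to C4, and a methylene carbon links C4 to C3. C3 bears a hydrogen. In `C/[N:8]=[CH:2]/c1cc(F)cc(F)c1`, C2 bears the difluorophenyl ring and N8 bears a methyl group.

Which bonds change? C4-C2 and C3-N8 form. C4-C7 and C1-C3 drop to single bonds, C2-N8 drops to a single bond, and C7-C1 rises to a double bond.

As drawn, from left to right, this step is a hetero-Diels-Alder reaction of a diene with a heterodienophile.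

What shape does the saddle point take, and where was it found? At the saddle point the reacting atoms form a ring of six atoms, and the shape is endo. The saddle point and the minima on both sides were optimised at B3LYP-D3(BJ)/def2-SVP, and every other level named below is a single point on those geometries.

How high is the barrier at the level of the geometry itself? The energies take the setting, unless another is named: electronic energy, B3LYP-D3(BJ)/def2-SVP, the gas phase, with a barrier measured from the separated molecules. The calculation gives a barrier of 17.6 kcal/mol above the separated molecules, in electronic energy at B3LYP-D3(BJ)/def2-SVP in the gas phase. Across the step it finds a reaction energy of -14.7 kcal/mol between the separate, relaxed molecules of the two sides, in electronic energy at B3LYP-D3(BJ)/def2-SVP in the gas phase.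

What does B3LYP/6-31G(d) give for this saddle point? Here the step has a barrier of 33.1 kcal/mol above the separated molecules, in electronic energy at B3LYP/6-31G(d)//B3LYP-D3(BJ)/def2-SVP in the gas phase. The two sides are separated by a reaction energy of -1.2 kcal/mol between the separate, relaxed molecules of the two sides, in electronic energy at B3LYP/6-31G(d)//B3LYP-D3(BJ)/def2-SVP in the gas phase. From B3LYP-D3(BJ)/def2-SVP to B3LYP/6-31G(d)//B3LYP-D3(BJ)/def2-SVP the barrier, counted from the separated molecules, rises by 15.5 kcal/mol; both barriers are in electronic energy in the gas phase.

What of PBE0-D3(BJ)/def2-TZVP? That single point yields a barrier of 19.3 kcal/mol above the separated molecules, in electronic energy at PBE0-D3(BJ)/def2-TZVP//B3LYP-D3(BJ)/def2-SVP in the gas phase. For the two sides it yields a reaction energy of -17.6 kcal/mol between the separate, relaxed molecules of the two sides, in electronic energy at PBE0-D3(BJ)/def2-TZVP//B3LYP-D3(BJ)/def2-SVP in the gas phase. From B3LYP-D3(BJ)/def2-SVP to PBE0-D3(BJ)/def2-TZVP//B3LYP-D3(BJ)/def2-SVP the barrier, counted from the separated molecules, rises by 1.7 kcal/mol; both barriers are in electronic energy in the gas phase.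

And M06-2X/def2-TZVP? The saddle point now stands at a barrier of 23.7 kcal/mol above the separated molecules, in electronic energy at M06-2X/def2-TZVP//B3LYP-D3(BJ)/def2-SVP in the gas phase. The step as a whole comes out with a reaction energy of -13.5 kcal/mol between the separate, relaxed molecules of the two sides, in electronic energy at M06-2X/def2-TZVP//B3LYP-D3(BJ)/def2-SVP in the gas phase. From B3LYP-D3(BJ)/def2-SVP to M06-2X/def2-TZVP//B3LYP-D3(BJ)/def2-SVP the barrier, counted from the separated molecules, rises by 6.1 kcal/mol; both barriers are in electronic energy in the gas phase.

Two levels remain, and their names begin alike. What does ωB97X-D/def2-TZVP say? The calculation there has a barrier of 26.7 kcal/mol above the separated molecules, in electronic energy at ωB97X-D/def2-TZVP//B3LYP-D3(BJ)/def2-SVP in the gas phase. Its figure for the two sides is a reaction energy of -14.4 kcal/mol between the separate, relaxed molecules of the two sides, in electronic energy at ωB97X-D/def2-TZVP//B3LYP-D3(BJ)/def2-SVP in the gas phase. From B3LYP-D3(BJ)/def2-SVP to ωB97X-D/def2-TZVP//B3LYP-D3(BJ)/def2-SVP the barrier, counted from the separated molecules, rises by 9.1 kcal/mol; both barriers are in electronic energy in the gas phase.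

What, finally, does ωB97M-V/def2-TZVP say? This single point brings a barrier of 23.7 kcal/mol above the separated molecules, in electronic energy at ωB97M-V/def2-TZVP//B3LYP-D3(BJ)/def2-SVP in the gas phase. The two sides stand apart by a reaction energy of -16.7 kcal/mol between the separate, relaxed molecules of the two sides, in electronic energy at ωB97M-V/def2-TZVP//B3LYP-D3(BJ)/def2-SVP in the gas phase. From B3LYP-D3(BJ)/def2-SVP to ωB97M-V/def2-TZVP//B3LYP-D3(BJ)/def2-SVP the barrier, counted from the separated molecules, rises by 6.1 kcal/mol; both barriers are in electronic energy in the gas phase.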